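`CO[C:7](=[S:3])[O:1][c:8]1ccc(-c2ccco2)cc1`

Bonds to make and break in this step, C8-S3 and C8-O1, named straight off the drawing: `CO[C:7](=[S:3])[O:1][c:8]1ccc(-c2ccco2)cc1>>CO[C:7]([S:3][c:8]1ccc(-c2ccco2)cc1)=[O:1]`.

The step drawn here, read from left to right, is a 1,3 shift of an aryl group from oxygen to sulfur in O-aryl thiono compounds.

Left-hand molecule, neutral, built around C7, a thiocarbonyl carbon. C7 has three partners: S3 through a double bond, O1 through a single bond, and the oxygen of a methoxy group through a single bond. S3 is terminal here, with C7 as its one neighbour. O1 is the bridge, with two neighbours, C7 and C8. C8 is a carbon of a benzene ring: two ring neighbours, plus O1 as its partner outside the ring. Para to C8 on that benzene ring, a furan ring is attached by a single carbon-carbon bond, and the furan atom in that bond is the carbon next to the furan oxygen.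

Right-hand molecule, a neutral isomer of the left-hand one. C8-S3 is the new bond, and C8-O1 is lost. C8 passes from O1 to S3. O1-C7 rises to a double bond, and C7-S3 drops to a single bond. C7 is now a carbonyl carbon, with O1 as the terminal atom, one neighbour only. S3 is the new bridge, with two neighbours, C7 and C8. The partners of C7 on this side are O1, S3 and the methoxy oxygen.

Reaction energies are differences between the reactant and the product, each at its lowest located minimum; the comparison is of electronic energies in the gas phase; both levels are run on one set of geometries, from B3LYP-D3(BJ)/def2-SVP.

The reaction energy of this step is -15.7 kcal/mol at B3LYP-D3(BJ)/def2-SVP, -18.7 kcal/mol at B3LYP-D3(BJ)/def2-TZVP: the reaction energy shifts by -3.0 kcal/mol.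

Over 253 counted steps of this class, the shift has a median of -2.4 kcal/mol, eight of ten from -2.9 kcal/mol to -2.2 kcal/mol; among those counted, this step lies under that span.

Given a further step of the class, the reaction energy at B3LYP-D3(BJ)/def2-TZVP is estimated as the one at B3LYP-D3(BJ)/def2-SVP less 2.4 kcal/mol; 0.5 kcal/mol is the margin, that span's farthest reach from its median; such a margin covers the move from one level to the other and says nothing of the error left at the second.

Worked on this step, -15.7 kcal/mol less 2.4 kcal/mol makes -18.1 kcal/mol; at B3LYP-D3(BJ)/def2-TZVP the calculation gives -18.7 kcal/mol, a gap of 0.6 kcal/mol, outside the margin; without the median shift the two values lie 3.0 kcal/mol apart.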